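In `CC(C)(C1CCC1)[C:7]#[CH:1].C[S:2][OH:9]>>CC(C)(C1CCC1)[C:7](=[CH2:1])[S@:2](C)=[O:9]`, the bonds to be made are C1-H9 and C7-S2, and the bond to be broken is O9-H9. The step drawn here, read from left to right, is a syn addition of a sulfenic acid to an alkyne over five centres, giving the vinyl sulfoxide. The alkyne is terminal: C1 carries one hydrogen and is triply bonded to C7. C7 carries a quaternary carbon, which bears two methyl groups and a cyclobutyl ring of four carbons. In the sulfenic acid, S2 carries a methyl group and O9, and O9 carries H9. Hydrogen H9 goes to the terminal alkyne carbon C1, and S2 goes to the internal alkyne carbon C7, the one bearing the quaternary substituent. The product has a terminal methylene group at C1, which now bears the former H9 beside its original hydrogen. C7 now bears S2 and the quaternary carbon, and C1-C7 is drawn as a double bond. S2 now bears the methyl group, C7 and a doubly bonded oxygen O9, and it is drawn as a stereocentre of defined configuration. Both barriers are electronic energies in the gas phase, counted from the separated molecules, on geometries from B3LYP-D3(BJ)/def2-SVP. 17.5 kcal/mol at B3LYP/def2-SVP, 8.4 kcal/mol at B3LYP-D3(BJ)/def2-SVP: this step's barrier moves by -9.1 kcal/mol between the two. In its class the 338 steps computed alike have a median move of -6.4 kcal/mol; between -9.1 kcal/mol and -5.1 kcal/mol fall eight of ten moves: this step lies at the lower edge of that span. For a next step of this class computed alike, add the class's median to its barrier at B3LYP/def2-SVP and allow 2.7 kcal/mol either way for the barrier at B3LYP-D3(BJ)/def2-SVP: eight of ten or more of the steps counted came within the allowance. Left as they are, this step's two barriers are 9.1 kcal/mol apart; adding the median gives 11.1 kcal/mol and leaves 2.7 kcal/mol: within the allowance. The 338 steps counted include this step.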